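I start with what is drawn. The diene is `Cl/[CH:7]=[CH:8]/[CH:9]=[CH2:3]`. Chlorine sits on C7, and C3 is a plain methylene end. The other molecule is `O=C/[CH:2]=[CH:4]/c1ccco1`. The aldehyde group hangs on C2, the furyl ring on C4. The product `O=C[C@@H:2]1[C@H:7](Cl)[CH:8]=[CH:9][CH2:3][C@H:4]1c1ccco1` holds a six-membered carbon ring. I commit to the bond list. C3-C4 forms. C7-C2 forms. C9-C8 rises to a double bond. C3-C9, C8-C7 and C4-C2 each drop to a single bond. The reacting atoms make a ring of six at the transition state, endo, with the aldehyde carbonyl s-cis to the reacting C4-C2 double bond.

How high should the climb be? The forecaster reasoned, probably mistakenly, that joining the chlorine-bearing carbon to the carbon next to the aldehyde is the electronically poorer pairing, though this "ortho" pairing is usually the better one. It expected this pairing and the size of the furyl group to put the barrier a little above that of a simple enal adding to a bare diene. For the reaction energy, the forecaster argued that trading two pi bonds for two sigma bonds should release much energy. It also thought that the conjugation given up on both molecules would make the value somewhat less negative than for an unsubstituted case.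

Now I need a convention: the level is ωB97M-V/def2-TZVP//B3LYP-D3(BJ)/def2-SVP in the gas phase and the energies are given in electronic energy, unless something else is named; a barrier is counted from the separated molecules. With that fixed, the saddle point comes with a barrier of 18.0 kcal/mol in electronic energy above the separated molecules at ωB97M-V/def2-TZVP//B3LYP-D3(BJ)/def2-SVP in the gas phase. On the height, the blind forecast of 19.0 kcal/mol for the barrier in electronic energy above the separated molecules at ωB97M-V/def2-TZVP//B3LYP-D3(BJ)/def2-SVP in the gas phase came out 1.0 kcal/mol too high, which counts as a hit. The product side gives a -40.4 kcal/mol reaction energy in electronic energy between the separate, relaxed molecules of the two sides at ωB97M-V/def2-TZVP//B3LYP-D3(BJ)/def2-SVP in the gas phase. The blind forecast of -32.0 kcal/mol for the reaction energy in electronic energy between the separate, relaxed molecules of the two sides at ωB97M-V/def2-TZVP//B3LYP-D3(BJ)/def2-SVP in the gas phase came out 8.4 kcal/mol too high.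

Same saddle point, other kinds of energy. I go one step at a time. With vibrations at rest included, going from electronic energy to electronic energy with zero-point energy at B3LYP-D3(BJ)/def2-SVP in the gas phase raises the barrier, counted from the separated molecules, by 1.8 kcal/mol. Next, going from electronic energy to enthalpy at B3LYP-D3(BJ)/def2-SVP in the gas phase moves the barrier, counted from the separated molecules, by 1.0 kcal/mol, which counts as about the same. The free energy of activation is the free-energy difference between the transition state and the chosen starting point, enthalpy and entropy both counted at a stated temperature and standard state. For that kind, going from electronic energy to free energy (harmonic, 1 atm) at B3LYP-D3(BJ)/def2-SVP in the gas phase raises the barrier, counted from the separated molecules, by 15.5 kcal/mol. Treating the low modes differently, going from electronic energy to free energy (low modes after Grimme, 1 atm) at B3LYP-D3(BJ)/def2-SVP in the gas phase raises the barrier, counted from the separated molecules, by 16.2 kcal/mol. I change the standard state and arrive at a barrier of 31.6 kcal/mol in free energy (harmonic, 1 M) above the separated molecules at ωB97M-V/def2-TZVP//B3LYP-D3(BJ)/def2-SVP in the gas phase.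

Last question: from where do I count? The two molecules can form a complex, and from it the calculation has a barrier of 18.9 kcal/mol in electronic energy above the complex of the two partners at ωB97M-V/def2-TZVP//B3LYP-D3(BJ)/def2-SVP in the gas phase. At the level of the geometry, counted from the complex of the two partners the barrier in electronic energy at B3LYP-D3(BJ)/def2-SVP in the gas phase is 3.2 kcal/mol higher than counted from the separated molecules. Keep basis-set superposition in mind: with a double-zeta basis, partners that sit close use each other's basis functions, so the complex and the saddle point both come out a few kcal/mol too low relative to the separated molecules.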